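What has to happen at the labelled atoms of `N#C[C:6]#[N+:5][O-:3].COC(=O)[C:4](OC(C)=O)=[CH2:1]>>COC(=O)[C@:4]1(OC(C)=O)[O:3][N:5]=[C:6](C#N)[CH2:1]1`, and what barrier does the calculation give for this step? Two bonds have to be made, C6-C1 and O3-C4, and no bond is broken as drawn. C6-N5 drops from a triple to a double bond, and C1-C4 drops to a single bond. As drawn, from left to right, this step is a 1,3-dipolar cycloaddition of a nitrile oxide to an alkene. The nitrile oxide is `N#C[C:6]#[N+:5][O-:3]`, and its reacting atoms are the chain C6, N5 and O3. C6 carries a cyano group and is joined to N5 by a triple bond. N5 bears a formal positive charge, and O3, singly bonded to N5, bears a formal negative charge. The alkene is `[CH2:1]=[C:4](OC(C)=O)C(=O)OC`, and its double bond joins C1 and C4. C1 is a methylene end with two hydrogen atoms and no other substituent. C4 carries two groups: an acetoxy group, bound through its oxygen, and a methyl ester group, bound through its carbonyl carbon. The alkene has no stereocentre. The reaction as drawn pairs C6 with the methylene end C1 and O3 with the substituted end C4. The cyano, acetoxy and ester groups take no part in the bond changes as drawn. The product `COC(=O)[C@@:4]1(OC(C)=O)[CH2:1][C:6](C#N)=[N:5][O:3]1` holds a new five-membered ring of C4, O3, N5, C6 and C1, and it carries no formal charges. C6 now bears the cyano group, a bond to C1 and a double bond to N5, and C4 is a stereocentre bearing O3, C1, the acetoxy group and the ester group. Geometries from B3LYP-D3(BJ)/def2-SVP; on them electronic energies in the gas phase, barriers from the separated molecules. This step's barrier reads 13.7 kcal/mol at M06-2X/def2-TZVP and 11.0 kcal/mol at ωB97M-V/def2-TZVP, a move by -2.7 kcal/mol. For that change the class's median is -3.1 kcal/mol over 1,453 steps computed alike; eight of ten lie between -3.7 kcal/mol and -2.2 kcal/mol; this step lies inside that span. What to allow for on a next step of this class computed alike: 0.9 kcal/mol around the barrier at M06-2X/def2-TZVP with the class's median added, as in eight of ten or more of these steps. For this step the sum is 10.6 kcal/mol and the barrier at ωB97M-V/def2-TZVP 11.0 kcal/mol: 0.4 kcal/mol apart, within the allowance.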